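What happens, bond by bond, in the step `C[SiH:8](C)[CH2:1]/[CH:2]=[CH:4]/c1ccc(F)cc1>>C[SiH:8](C)[C@@H:4](c1ccc(F)cc1)[CH:2]=[CH2:1]`, how does the transition state look, and how high is the barrier?

Si8-C4 has to form and Si8-C1 has to break. As drawn, from left to right, this step is a 1,3-silyl shift of an allylsilane. In the reactant, the silicon atom Si8 carries two methyl groups and a hydrogen and is bonded to the methylene end C1. C1 is joined to C2, and C2 is joined to C4 by a double bond, with the fluorophenyl ring on C4. In the product, Si8 sits on C4, which also keeps its ring, and the carbon chain ends in a terminal double bond. So C1-C2 rises to a double bond, and C2-C4 drops to a single bond.

Silicon has to travel from one end of this three-carbon chain to the other. What are its distances to the two end carbons at the saddle point? In the optimised structure there are 2.40 Å for Si8-C4 and 2.46 Å for Si8-C1 at the transition state. The scale for these two lengths comes from an Si8-C1 distance of 1.91 Å at the reactant end of the path and an Si8-C4 distance of 1.93 Å at the product end of the path.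

By bond order is meant the Wiberg bond order in the IAO basis, by charge the IAO charge, at B3LYP-D3(BJ)/def2-SVP. How far has each bond come at the saddle point? The structure carries an Si8-C4 bond order of 0.23 at the transition state and an Si8-C1 bond order of 0.18. Put on a common scale, Si8-C4 stands at 26% of its change in bond order, while Si8-C1 stands at 81% of its change in bond order. Along the carbon chain stand a C1-C2 bond order of 1.33 and a C2-C4 bond order of 1.23.

Which of the two silicon contacts changes first? Along the path Si8-C1 changes before Si8-C4. Where, then, does the saddle point lie between reactant and product? The two forming and breaking bonds have made 54% of their change in bond order on average at the transition state, and the transition state is central. The path runs in one stage, with a synchronicity of 0.48 at the transition state.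

What happens to the charges on the three reacting atoms on the way up? The migrating silicon has a charge of 0.96 e on Si8 at the reactant end of the path and a charge of 1.04 e on Si8 at the transition state. The carbon being left has a charge of -0.51 e on C1 at the reactant end of the path and a charge of -0.43 e on C1 at the transition state. The carbon being reached has a charge of -0.16 e on C4 at the reactant end of the path and a charge of -0.27 e on C4 at the transition state.

That leaves the energy of the step. Here, energies are given in free energy (low modes after Grimme, 1 atm) at ωB97M-V/def2-TZVP//B3LYP-D3(BJ)/def2-SVP in the gas phase, unless something else is named, and a barrier is counted from the minimum at the reactant end of the path. The calculation gives the step a barrier of 47.5 kcal/mol in free energy (low modes after Grimme, 1 atm) above the minimum at the reactant end of the path at ωB97M-V/def2-TZVP//B3LYP-D3(BJ)/def2-SVP in the gas phase. Where does the step end? It closes with a reaction energy in free energy (low modes after Grimme, 1 atm) between the minima at the two ends of the path at ωB97M-V/def2-TZVP//B3LYP-D3(BJ)/def2-SVP in the gas phase that comes to 4.2 kcal/mol.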